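`C[C:9]1(C)[S:2][CH:6]=[CH:3][CH:1]=[C:5]1Cl`

Question: which bonds change when this ring opens, and what barrier does the step carry? Two methyl groups sit on C9, a chlorine sits on its neighbour C5, and S2 lies on the other side of C9: `C[C:9]1(C)[S:2][CH:6]=[CH:3][CH:1]=[C:5]1Cl>>C[C:9](C)=[C:5](Cl)/[CH:1]=[CH:3]\[CH:6]=[S:2]`. The step drawn here, read from left to right, is a six-electron ring opening of a 2H-thiopyran, in which the bond from sulfur to the saturated ring carbon breaks, to an open-chain thiocarbonyl compound with a cis middle double bond. The reactant is a six-membered ring of S2, C6, C3, C1, C5 and C9, with its double bonds at C3-C6 and C1-C5. S2-C9 breaks, which opens the ring and leaves S2 bonded to C6 alone. C3-C6 and C1-C5 each drop to a single bond, and C1-C3 rises to a double bond. In the product, S2-C6 is a double bond, with one hydrogen on C6, and C9-C5 is a new double bond, with the two methyl groups on C9 and the chlorine on C5. Electronic energies in the gas phase, barriers from the reactant at its lowest located minimum; both levels on geometries from B3LYP-D3(BJ)/def2-SVP. From B3LYP-D3(BJ)/def2-SVP to B3LYP-D3(BJ)/def2-TZVP this step's barrier goes from 24.3 kcal/mol to 24.5 kcal/mol: by +0.2 kcal/mol. Computed alike, 290 steps of its class show a median move of +0.3 kcal/mol; eight of ten are found in the span from +0.1 kcal/mol to +0.7 kcal/mol: this step lies inside that span. The class's median move, +0.3 kcal/mol, is slight, and the allowance is what counts; for a next step computed alike, put the B3LYP-D3(BJ)/def2-TZVP barrier at the B3LYP-D3(BJ)/def2-SVP barrier plus the class's median, allowance 0.4 kcal/mol: for eight of ten or more of the counted steps the allowance was enough. Left as they are, this step's two barriers are 0.2 kcal/mol apart; once the median is added the distance is 0.1 kcal/mol (the sum: 24.6 kcal/mol): within the allowance. This step belongs to the 290 steps counted. B3LYP-D3(BJ)/def2-TZVP puts this step's barrier too low: on the same geometries ωB97M-V/def2-TZVP gives 32.4 kcal/mol.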